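I start with the bonds that change in `CSC1=[CH:2][C@@H:6]2[N:10]=[N:3][C@@:9]1(C)[N:5]=[N:7]2>>CSc1[c:9](C)[n:3][n:10][cH:6][cH:2]1.[N:7]#[N:5]`. C9-N5 breaks. N7-C6 breaks. Nothing is drawn as forming. That settles my bookkeeping: two bonds break, and I can move on to the skeleton.

C9 and C6 are the bridgeheads, and three bridges join them. One bridge is N3 and N10, doubly bonded to each other. One is N5 and N7, also doubly bonded. The third is C2 and the carbon with the methylthio group, again a double bond. Each pair of bridges closes a six-membered ring. C9 also carries a methyl group.

I cut the two bonds. The N5 and N7 bridge leaves as `N#N`. The other two bridges stay joined at C9 and C6, and that gives the six-membered ring of `CSc1ccnnc1C`.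

As drawn, from left to right, this step is a retro-Diels-Alder loss of dinitrogen from the bicyclic adduct of an azine and an alkyne.

Now my questions. How high is the saddle point between these two ends? How far does that number differ from level to level? How much energy does the step release at each level?

I need the ground under any number. The saddle point and the minima on both sides were optimised at B3LYP-D3(BJ)/def2-SVP. Every other level here is a single point on those geometries. I fix the convention now: here the level is B3LYP-D3(BJ)/def2-SVP in the gas phase, energies are told in electronic energy and a barrier is measured from the reactant at its lowest located minimum, save where something else is named.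

I take the shifts next, and my first single point is M06-2X/6-311+G(d,p). With B3LYP-D3(BJ)/def2-SVP as the reference, M06-2X/6-311+G(d,p)//B3LYP-D3(BJ)/def2-SVP moves the barrier, counted from the reactant at its lowest located minimum, by no more than 0.6 kcal/mol, in electronic energy in the gas phase: the two values count as about the same.

My second single point is PBE0-D3(BJ)/def2-TZVP. With B3LYP-D3(BJ)/def2-SVP as the reference, PBE0-D3(BJ)/def2-TZVP//B3LYP-D3(BJ)/def2-SVP moves the barrier, counted from the reactant at its lowest located minimum, by no more than 1.0 kcal/mol, in electronic energy in the gas phase: the two values count as about the same.

Now I want the barriers themselves, one at a time. The calculation opens with a 1.0 kcal/mol barrier above the reactant at its lowest located minimum, in electronic energy at B3LYP-D3(BJ)/def2-SVP in the gas phase. Next comes a 1.6 kcal/mol barrier above the reactant at its lowest located minimum, in electronic energy at M06-2X/6-311+G(d,p)//B3LYP-D3(BJ)/def2-SVP in the gas phase. I write down a 2.0 kcal/mol barrier above the reactant at its lowest located minimum, in electronic energy at PBE0-D3(BJ)/def2-TZVP//B3LYP-D3(BJ)/def2-SVP in the gas phase as the third entry. The fourth entry is a 2.1 kcal/mol barrier above the reactant at its lowest located minimum, in electronic energy at ωB97X-D/6-311+G(d,p)//B3LYP-D3(BJ)/def2-SVP in the gas phase.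

That leaves my third question, on the two ends of the step. I begin with a reaction energy that comes to -60.3 kcal/mol between the separate, relaxed molecules of the two sides, in electronic energy at B3LYP-D3(BJ)/def2-SVP in the gas phase. Next I note a reaction energy that comes to -62.0 kcal/mol between the separate, relaxed molecules of the two sides, in electronic energy at M06-2X/6-311+G(d,p)//B3LYP-D3(BJ)/def2-SVP in the gas phase. Then comes a reaction energy that comes to -55.0 kcal/mol between the separate, relaxed molecules of the two sides, in electronic energy at PBE0-D3(BJ)/def2-TZVP//B3LYP-D3(BJ)/def2-SVP in the gas phase. I close the list with a reaction energy that comes to -61.7 kcal/mol between the separate, relaxed molecules of the two sides, in electronic energy at ωB97X-D/6-311+G(d,p)//B3LYP-D3(BJ)/def2-SVP in the gas phase.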